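In `[N-:5]=[N+:2]=[O:9].COC(=O)[C:4](CO)=[CH2:3]>>COC(=O)[C@@:4]1(CO)[O:9][N:2]=[N:5][CH2:3]1`, the labels name the bonds to make and the bonds to give up. The step drawn here, read from left to right, is a 1,3-dipolar cycloaddition of nitrous oxide to an alkene. Two bonds form: O9-C4 and N5-C3. O9-N2 drops to a single bond, and C4-C3 drops to a single bond. N5-N2 is drawn as a double bond on both sides of the arrow.

The three-atom partner, `[N-:5]=[N+:2]=[O:9]`, is an open chain of N5, N2 and O9. N2 stands in the middle and has a formal positive charge. N5 sits at one end with a formal negative charge, and O9 sits at the other end with no formal charge. The alkene, `[CH2:3]=[C:4](CO)C(=O)OC`, has its double bond between C3 and C4. C3 is a plain methylene end, with two hydrogens and no other group. C4 is the substituted end and carries two groups: a methyl ester, joined through its carbonyl carbon, and a hydroxymethyl group. The oxygen end of the chain thus meets the carbon with both groups, and the nitrogen end meets the methylene end. Neither group has a bond that changes in the drawing.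

The product, `COC(=O)[C@:4]1(CO)[CH2:3][N:5]=[N:2][O:9]1`, has a new five-membered ring made up of O9, N2, N5, C3 and C4. C4 now bears O9, C3, the ester group and the hydroxymethyl group, and it is drawn as a stereocentre with one defined configuration. C3 is now a ring methylene bonded to N5.

Counted from the separated molecules: electronic energies, gas phase, geometries from B3LYP-D3(BJ)/def2-SVP throughout. Between B3LYP-D3(BJ)/def2-SVP and ωB97M-V/def2-TZVP this step's barrier moves by +5.5 kcal/mol: from 22.4 kcal/mol to 27.9 kcal/mol. That move has a median of +4.9 kcal/mol in its class (75 steps computed alike) and runs from +3.8 kcal/mol to +5.8 kcal/mol in eight of ten: this step lies inside that span. A next step of this class computed alike: its barrier at B3LYP-D3(BJ)/def2-SVP plus the class's median, give or take 1.1 kcal/mol, is what to expect at ωB97M-V/def2-TZVP: it held in eight of ten or more of these steps. For this step too the sum came within the allowance: 27.3 kcal/mol, 0.6 kcal/mol from its barrier at ωB97M-V/def2-TZVP; without the median added the miss is 5.5 kcal/mol; this step is one of the 75 steps counted.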